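When `CCC(C)=[N+]=[N-]` adds to `C#CCOC`, which of the two possible ring closures has the lower barrier, and in what do the two transition states differ?

The same two starting structures feed both paths. In the labelled diazo compound `CC[C:7](C)=[N+:6]=[N-:3]`, C7 carries the ethyl and methyl groups, and N6 stands between C7 and the terminal N3. In the labelled alkyne `COC[C:2]#[CH:1]`, C1 is the terminal carbon with its hydrogen, and C2 carries the methoxymethyl group. Two bonds form on either path, one to C7 and one to N3, and a ring of five atoms closes. What differs is which alkyne carbon goes to which end. On the substituted carbon at carbon path, C7-C2 and N3-C1 form and give `CC[C@@:7]1(C)[N:6]=[N:3][CH:1]=[C:2]1COC`. On the substituted carbon at nitrogen path, C7-C1 and N3-C2 form and give `CC[C@:7]1(C)[CH:1]=[C:2](COC)[N:3]=[N:6]1`. On both paths, C7-N6 drops to a single bond and C1-C2 goes from a triple to a double bond.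

At the transition state of each path the reacting atoms form a ring of five atoms: C7, N6, N3, C1 and C2. How far along are the bonds there? To measure that, the bond orders are of Wiberg's kind, in the IAO basis and the charges are IAO charges, at B3LYP-D3(BJ)/def2-SVP. The transition state is early in both paths. The two paths are about the same in the mean share of their change in bond order that the two forming bonds have made and the charge on C7, all at the transition state.

What remains is the height of each barrier. Energies are given in electronic energy at ωB97M-V/def2-TZVP//B3LYP-D3(BJ)/def2-SVP in the gas phase, unless something else is named, and a barrier is counted from the separated molecules. In the calculation, going from the substituted carbon at carbon path to the substituted carbon at nitrogen path lowers the barrier in electronic energy above the separated molecules at ωB97M-V/def2-TZVP//B3LYP-D3(BJ)/def2-SVP in the gas phase by 1.8 kcal/mol, from 11.1 kcal/mol to 9.3 kcal/mol. The substituted carbon at nitrogen path is favoured over the substituted carbon at carbon path, of the paths computed.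

What differs between the two transition states? How evenly do the two new bonds advance on each path? Here the synchronicity at the transition state of the substituted carbon at nitrogen path, 0.81, is smaller than that at the transition state of the substituted carbon at carbon path, 0.95. Looking at the bonds one by one, at the transition state of the substituted carbon at carbon path, C7-C2 and N3-C1 are about equally far along.

Next come the atoms that the new bonds join, N3 and the two alkyne carbons. The calculation sets N3 with a charge of -0.11 e at the transition state of the substituted carbon at carbon path, C2 with a charge of -0.10 e and C1 with a charge of -0.24 e. On the other path the optimised structure has N3 with a charge of -0.13 e at the transition state of the substituted carbon at nitrogen path, C1 with a charge of -0.26 e and C2 with a charge of -0.08 e.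

The two products differ in where the methoxymethyl group stands. For their energies, the reaction energy in electronic energy between the separate, relaxed molecules of the two sides at ωB97M-V/def2-TZVP//B3LYP-D3(BJ)/def2-SVP in the gas phase on the substituted carbon at carbon path, -61.5 kcal/mol, and that on the substituted carbon at nitrogen path, -62.0 kcal/mol, are about the same. A second pair of barriers stands beside the first: the barrier in electronic energy above the separated molecules at B3LYP-D3(BJ)/def2-SVP in the gas phase on the substituted carbon at nitrogen path, 6.3 kcal/mol, is lower than that on the substituted carbon at carbon path, 8.0 kcal/mol.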